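Read off the drawing, `CC(C)C[C:7]([C:3](C)=[O:2])=[C:9]=[O:8].CO[C:1]#[CH:4]>>CO[c:1]1[c:9](=[O:8])[c:7](CC(C)C)[c:3](C)[o:2][cH:4]1` has an isobutyl group and an acetyl group on C7, and a methoxy group on the alkyne carbon C1. The step drawn here, read from left to right, is a [4+2] cycloaddition of an alpha-oxoketene with an alkyne to a 4H-pyran-4-one. The oxoketene `C[C:3](=[O:2])[C:7](=[C:9]=[O:8])CC(C)C` has a cumulated chain: C7 is double-bonded to C9, and C9 is double-bonded to O8. Its acetyl group joins C3 to C7, and C3 carries a methyl group and the carbonyl oxygen O2. The alkyne `[CH:4]#[C:1]OC` has a triple bond between C1 and C4, and C4 carries one hydrogen. Two bonds form: O2-C4 joins the carbonyl oxygen to the alkyne carbon that carries hydrogen, and C9-C1 joins the ketene carbon to the alkyne carbon that carries the methoxy group. O2-C3 drops to a single bond, C7-C9 drops to a single bond, and C3-C7 rises to a double bond. C4-C1, a triple bond in the alkyne, is a double bond in the product. The product `COc1coc(C)c(CC(C)C)c1=O` has a ring of six members, one of them oxygen. A solvent model enters by single points alone, on the geometries optimised in the gas phase; every barrier is taken from the separated molecules; the barriers told here are electronic energies, all at B3LYP-D3(BJ)/def2-SVP. This step's barrier stands at 20.8 kcal/mol in the gas phase and at 22.9 kcal/mol in a conductor-like polarizable continuum model of acetonitrile, and the shift is +2.1 kcal/mol. Taking the 277 counted steps of the class together, the same change of medium shifts the barrier by +2.6 kcal/mol in the median, and by +1.4 kcal/mol to +3.3 kcal/mol in eight of ten; this step is one of the counted; it lies within that span. Should a further step of the class come up, its barrier in the gas phase plus 2.6 kcal/mol stands for the one in the conductor-like model of acetonitrile, the margin being 1.2 kcal/mol, the farthest that the span runs from its median; the margin is as wide as the shift scatters in the class and says nothing of a model's accuracy. On the present step 20.8 kcal/mol plus 2.6 kcal/mol comes out at 23.4 kcal/mol; the barrier computed in the conductor-like model of acetonitrile is 22.9 kcal/mol, and that leaves 0.5 kcal/mol, inside the margin; the barrier in the gas phase, left as it is, lies 2.1 kcal/mol from the value computed in the conductor-like model of acetonitrile.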